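Two carbonyl groups stand at the two ends of the reactant, joined through a nitrogen and an oxygen: `N[C:3](=O)[NH:4]O[C:9](O)=[O:8]>>N[C:3](=O)[O:8][C:9]1(O)O[NH:4]1`.

What sits on the nitrogen? N4 bears one hydrogen, the carbonyl carbon C3 and the linking oxygen, which ties it to C9. Nitrogen and oxygen are thus bonded directly to each other in the chain, and each of them has a carbonyl carbon as its other neighbour.

Does any atom carry a formal charge? None does: reactant and product are both drawn neutral.

What do the two carbons carry beyond the chain? C3 has an amino group and a doubly bonded oxygen. C9 has a hydroxyl group and the doubly bonded oxygen O8.

Steps of two public data sets, computed anew, with the same pattern of forming, breaking and order-changing bonds between the same elements make up its class.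

Which bonds change? Two bonds form and one breaks. N4-C9 forms, and C3-O8 forms. N4-C3 breaks. C9-O8 drops to a single bond. C3 thus leaves N4, taking its amino group and its carbonyl oxygen with it, and ends on O8.

Which atoms stay as they were? The linking oxygen keeps both of its bonds, one to N4 and one to C9. The hydrogen on N4, the amino group on C3 and the hydroxyl group on C9 also stay as drawn.

What shape do the reacting atoms take at the saddle point? C3, N4, C9 and O8 form a ring of four atoms there.

What is new in the product? The structure `N[C:3](=O)[O:8][C:9]1(O)[NH:4]O1` holds a new ring of three atoms: C9, N4 and the linking oxygen. C9 now bears three oxygens and N4, and C3 bears O8 in place of N4.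

Counted from the minimum at the reactant end of the path: electronic energies, gas phase, geometries from B3LYP-D3(BJ)/def2-SVP throughout.

71.8 kcal/mol at B3LYP/def2-SVP, 70.8 kcal/mol at B3LYP-D3(BJ)/def2-SVP: this step's barrier moves by -1.0 kcal/mol between the two.

Among the 96 steps of its class computed alike the median move is -0.3 kcal/mol; between -1.0 kcal/mol and +0.2 kcal/mol lie eight of ten: this step lies at the lower edge of that span.

The class's median move, -0.3 kcal/mol, is small: what counts on a next step of this class computed alike is the allowance: the barrier at B3LYP/def2-SVP with the median added came within 0.7 kcal/mol of the barrier at B3LYP-D3(BJ)/def2-SVP in eight of ten or more of these steps.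

This step's own sum, 71.5 kcal/mol, misses its barrier at B3LYP-D3(BJ)/def2-SVP by 0.7 kcal/mol: within the allowance; with nothing added the two barriers lie 1.0 kcal/mol apart; this step is one of the 96 steps counted.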